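Which groups stand at the reacting atoms of this step, and which bonds differ between its two sides? The reaction as drawn is `CC(=O)[N:5]=[S@:2](c1ccoc1)[CH2:3][C:4](C)=[CH2:1]>>CC(=O)[N:5]([CH2:1][C:4](C)=[CH2:3])[S:2]c1ccoc1`. The step drawn here, read from left to right, is a [2,3] rearrangement of an allyl sulfilimine to an N-allyl sulfenamide.

In the reactant, S2 has three partners: a furan ring, bound through a ring carbon that has no bond to the ring oxygen; N5, joined by a double bond; and the methylene carbon C3. N5 bears an acetyl group. C3 is bonded to C4, which carries a methyl group and is joined by a double bond to the terminal methylene carbon C1. S2 is drawn as a stereocentre.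

In the product, N5 has three partners, all joined by single bonds: the acetyl group, S2 and the methylene carbon C1. S2 is bonded to the furan ring and N5, and the molecule has no stereocentre. C4 now links C1 to the terminal methylene carbon C3.

C1-N5 is the new bond, and C3-S2 breaks. C4-C3 rises to a double bond, and C1-C4 drops to a single bond. The sulfur-nitrogen bond is double on the left and single on the right.

One set of geometries, optimised at B3LYP-D3(BJ)/def2-SVP, serves both levels; by reaction energy is meant the difference between the reactant and the product, each at its lowest located minimum; the energies are electronic, in the gas phase. At M06-2X/def2-TZVP this step's reaction energy is -25.0 kcal/mol; at ωB97M-V/def2-TZVP it is -23.6 kcal/mol: a shift of +1.4 kcal/mol. Over 70 counted steps of this class, the same change of level shifts the reaction energy by +1.2 kcal/mol in the median, by +0.4 kcal/mol to +1.8 kcal/mol in eight of ten; this step is among those counted and lies inside that span. On a further step of the class, its reaction energy at M06-2X/def2-TZVP plus 1.2 kcal/mol stands for the one at ωB97M-V/def2-TZVP, give or take 0.8 kcal/mol (how far that span reaches from its median); such a margin covers the move from one level to the other and says nothing of the error left at the second; in this class the margin exceeds half of the median shift (0.8 kcal/mol against 1.2 kcal/mol): eight of ten counted steps shift the same way, by anything from +0.4 kcal/mol to +1.8 kcal/mol, so the rule gives the direction rather than the size. Worked on this step, -25.0 kcal/mol plus 1.2 kcal/mol makes -23.8 kcal/mol; the calculation at ωB97M-V/def2-TZVP has -23.6 kcal/mol; the difference, 0.2 kcal/mol, is inside the margin; without the median shift the two values lie 1.4 kcal/mol apart.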